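`CC[C@:2]1(C(F)(F)F)[CH2:8][C:9](=O)[O:5]1`

Look at C2 in the drawing, and tell me what it carries. It bears an ethyl group and a trifluoromethyl group, and its two remaining bonds go to the ring oxygen O5 and to the methylene carbon C8. Next door, C8 links to C9, the carbonyl carbon, which is bonded to O5. Count the ring: C2, C8, C9 and O5, four atoms. Here is the step as drawn: `CC[C@:2]1(C(F)(F)F)[CH2:8][C:9](=O)[O:5]1>>CC[C:2](C(F)(F)F)=[CH2:8].O=[C:9]=[O:5]`. The step drawn here, read from left to right, is a loss of carbon dioxide from a beta-lactone ([2+2] cycloreversion to an alkene).

What has to change between left and right? C8-C9 breaks, and C2-O5 breaks. C8-C2 rises to a double bond, and O5-C9 rises to a double bond. The left side is one molecule; the right side holds two, the alkene `[CH2:8]=[C:2](CC)C(F)(F)F` and `O=C=O`. The ethyl and trifluoromethyl groups stay on C2 throughout.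

Where do the structures of the calculation come from? The saddle point and the minima on both sides were optimised at B3LYP-D3(BJ)/def2-SVP in gas phase, and the two other levels, B3LYP-D3(BJ)/6-31G(d) and M06-2X/6-31G(d), are single points on those geometries. That leaves you two open questions. How high is the saddle point above the reactant? And how far does that number differ from level to level on the very same structures?

For the energies from here on, barriers are counted from the reactant at its lowest located minimum; unless something else is named they are given in electronic energy, in the gas phase, at B3LYP-D3(BJ)/def2-SVP. So how high is it? The climb to the saddle point comes out as a barrier of 39.3 kcal/mol in electronic energy above the reactant at its lowest located minimum at B3LYP-D3(BJ)/def2-SVP in the gas phase. For the whole step you get a -8.7 kcal/mol reaction energy in electronic energy between the separate, relaxed molecules of the two sides at B3LYP-D3(BJ)/def2-SVP in the gas phase.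

Now change one thing, the basis set. What do you find for the saddle point? The climb comes out as a barrier of 38.9 kcal/mol in electronic energy above the reactant at its lowest located minimum at B3LYP-D3(BJ)/6-31G(d)//B3LYP-D3(BJ)/def2-SVP in the gas phase. The whole step stands at a -6.7 kcal/mol reaction energy in electronic energy between the separate, relaxed molecules of the two sides at B3LYP-D3(BJ)/6-31G(d)//B3LYP-D3(BJ)/def2-SVP in the gas phase. Going from B3LYP-D3(BJ)/def2-SVP to B3LYP-D3(BJ)/6-31G(d)//B3LYP-D3(BJ)/def2-SVP, in electronic energy in the gas phase, moves the barrier, counted from the reactant at its lowest located minimum, by 0.4 kcal/mol, which counts as about the same.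

Keep that basis set and change the functional. What about the saddle point now? The climb comes out as a barrier of 47.9 kcal/mol in electronic energy above the reactant at its lowest located minimum at M06-2X/6-31G(d)//B3LYP-D3(BJ)/def2-SVP in the gas phase. The whole step stands at a -2.8 kcal/mol reaction energy in electronic energy between the separate, relaxed molecules of the two sides at M06-2X/6-31G(d)//B3LYP-D3(BJ)/def2-SVP in the gas phase. Going from B3LYP-D3(BJ)/def2-SVP to M06-2X/6-31G(d)//B3LYP-D3(BJ)/def2-SVP, in electronic energy in the gas phase, raises the barrier, counted from the reactant at its lowest located minimum, by 8.6 kcal/mol. Outside that comparison, ωB97M-V/def2-TZVP, which benchmarks usually find more accurate, gives this step a barrier of 44.6 kcal/mol and a reaction energy of -8.3 kcal/mol on the same geometries.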